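The four-membered ring of `C[C:2]1=[C:1](C)[C@H:6](c2ccco2)[C:8]1=O` holds four carbons. C8 carries the carbonyl oxygen. C6, next to it, carries a hydrogen and a furyl ring, and it is the one saturated carbon of the ring. The furyl ring is bonded through its carbon next to the furan oxygen. C1 and C2 are joined by the ring double bond, and each bears a methyl group. C2 is the neighbour of C8, and C1 is the neighbour of C6.

What must change? The ring has to open at C8-C6, and that bond breaks. C8-C2 rises to a double bond, C1-C6 rises to a double bond, and C2-C1 drops to a single bond. Written with labels, the step is `C[C:2]1=[C:1](C)[C@H:6](c2ccco2)[C:8]1=O>>C[C:2](/[C:1](C)=[CH:6]/c1ccco1)=[C:8]=O`. C8 keeps its oxygen and stays bonded to C2. C6 keeps its hydrogen and its furyl ring and stays bonded to C1. Both paths start from this one reactant and change these four bonds. They part in the geometry of the new alkene: the E-alkene path ends at `CC(=C=O)/C(C)=C/c1ccco1`, the Z-alkene path at `CC(=C=O)/C(C)=C\c1ccco1`.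

What could separate two paths with identical bond changes? The forecaster reasoned that they would differ in which way C6 turns as C8-C6 stretches. It pictured the furyl ring swinging outward into open space on the way to the E-alkene. On the way to the Z-alkene it expected the ring to swing inward, toward C8 and the carbonyl oxygen. The forecaster argued that the inward passage would cost more because the ring would have to pass close to the stretching bond and that oxygen. It also reasoned that a furyl ring would act as a pi-donor at C6. A donor there should rotate outward, but the forecaster mistakenly thought this was to stay clear of the low-lying orbital developing along the breaking bond, when what a donor avoids is that bond's filled, high-lying sigma orbital. The forecaster thought that the methyl groups on C1 and C2 would affect both paths equally. The forecaster judged that both effects would point one way. The forecaster expected that the E-alkene path would have the lower barrier, and it guessed the size of the gap as well.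

What follows is electronic energy at ωB97M-V/def2-TZVP on geometries from B3LYP-D3(BJ)/def2-SVP in the gas phase wherever nothing else is named, with each barrier counted from the minimum at the reactant end of the path. On their order, the blind forecast that the E-alkene path would have the lower barrier holds: the barrier in electronic energy above the minimum at the reactant end of the path at ωB97M-V/def2-TZVP//B3LYP-D3(BJ)/def2-SVP in the gas phase on the Z-alkene path, 31.0 kcal/mol, is higher than that on the E-alkene path, 26.6 kcal/mol. The blind forecast of 4.0 kcal/mol for the gap by which the E-alkene path would lie below the other, both barriers taken in electronic energy above the minimum at the reactant end of the path at ωB97M-V/def2-TZVP//B3LYP-D3(BJ)/def2-SVP in the gas phase, came out 0.4 kcal/mol too small, which counts as a hit.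

The E-alkene path is favoured over the Z-alkene path, of the paths computed. Set side by side in the calculation, the barrier in electronic energy above the minimum at the reactant end of the path at ωB97M-V/def2-TZVP//B3LYP-D3(BJ)/def2-SVP in the gas phase of the Z-alkene path lies 4.4 kcal/mol above that of the E-alkene path.

How far has the opening come at each saddle point? Charges are IAO charges and bond orders are Wiberg bond orders in the IAO basis, at B3LYP-D3(BJ)/def2-SVP. The transition state is late in both paths. The two paths are about the same in the share of its change in bond order that C8-C6 has made and the charge on C6, all at the transition state.

Next comes the carbonyl carbon. The two saddle points give C8 with a charge of 0.38 e at the E-alkene transition state and C8 with a charge of 0.40 e at the Z-alkene transition state.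

And the two open-chain products? The reaction energy in electronic energy between the minima at the two ends of the path at ωB97M-V/def2-TZVP//B3LYP-D3(BJ)/def2-SVP in the gas phase on the E-alkene path, 6.0 kcal/mol, and that on the Z-alkene path, 6.1 kcal/mol, are about the same.

The two saddle points can also be read with the method used for the geometries. The E-alkene path then has a barrier on the E-alkene path of 21.2 kcal/mol in electronic energy above the minimum at the reactant end of the path at B3LYP-D3(BJ)/def2-SVP in the gas phase. The Z-alkene path has a barrier on the Z-alkene path of 26.7 kcal/mol in electronic energy above the minimum at the reactant end of the path at B3LYP-D3(BJ)/def2-SVP in the gas phase.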